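Let us put the drawing on the board: `Cc1cc(-c2ccc(C(F)(F)F)cc2)c[c:2]([N:6]=[N+:7]=[N-:9])[n:5]1>>Cc1cc(-c2ccc(C(F)(F)F)cc2)c[c:2]2[n:6][n:7][n:9][n:5]12`. The six-membered ring of the reactant holds the nitrogen N5, and N5 has two carbon neighbours. One of them carries a methyl group. The other is C2, and C2 bears the azide chain N6, N7, N9. The carbon opposite N5 carries a phenyl ring with a trifluoromethyl group on it. So the chain stands right next to N5, and its end atom is N9. The new bond is N5-N9. In the product, a second ring of five members, C2, N6, N7, N9 and N5, is fused to the original ring. As drawn, from left to right, this step is an azide-tetrazole ring closure.

We have one set of structures to work from: the saddle point and the minima on both sides are optimised at B3LYP-D3(BJ)/def2-SVP, and each further level is a single point on them. Two questions stand open on the board. How high is the saddle point above the azide? And how far does that number differ from one level to the next? Unless the sentence names something else, read every energy as electronic energy at B3LYP-D3(BJ)/def2-SVP in the gas phase and every barrier as measured from the reactant at its lowest located minimum.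

For the closure of N5-N9, the calculation finds a barrier of 19.9 kcal/mol in electronic energy above the reactant at its lowest located minimum at B3LYP-D3(BJ)/def2-SVP in the gas phase. Between the two ends of the step, we have a -0.3 kcal/mol reaction energy in electronic energy between the reactant and the product, each at its lowest located minimum at B3LYP-D3(BJ)/def2-SVP in the gas phase.

Now we take the single points on those structures, one after another. The saddle point now comes with a barrier of 17.9 kcal/mol in electronic energy above the reactant at its lowest located minimum at B3LYP/6-31G(d)//B3LYP-D3(BJ)/def2-SVP in the gas phase. The two ends of the step come with a -2.5 kcal/mol reaction energy in electronic energy between the reactant and the product, each at its lowest located minimum at B3LYP/6-31G(d)//B3LYP-D3(BJ)/def2-SVP in the gas phase. Set beside the geometry's own level, going from B3LYP-D3(BJ)/def2-SVP to B3LYP/6-31G(d)//B3LYP-D3(BJ)/def2-SVP, in electronic energy in the gas phase, lowers the barrier, counted from the reactant at its lowest located minimum, by 2.0 kcal/mol.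

Single points on the saddle point and the minima also yield a barrier of 20.2 kcal/mol in electronic energy above the reactant at its lowest located minimum at PBE0-D3(BJ)/def2-SVP//B3LYP-D3(BJ)/def2-SVP in the gas phase. For the two ends, we write down a -4.6 kcal/mol reaction energy in electronic energy between the reactant and the product, each at its lowest located minimum at PBE0-D3(BJ)/def2-SVP//B3LYP-D3(BJ)/def2-SVP in the gas phase. Against the geometry's own level, going from B3LYP-D3(BJ)/def2-SVP to PBE0-D3(BJ)/def2-SVP//B3LYP-D3(BJ)/def2-SVP, in electronic energy in the gas phase, moves the barrier, counted from the reactant at its lowest located minimum, by 0.3 kcal/mol: the two values count as about the same.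

One further set of single points, again on the structures we started with, yields a barrier of 22.0 kcal/mol in electronic energy above the reactant at its lowest located minimum at M06-2X/6-311+G(d,p)//B3LYP-D3(BJ)/def2-SVP in the gas phase. The two ends of the step carry a -3.9 kcal/mol reaction energy in electronic energy between the reactant and the product, each at its lowest located minimum at M06-2X/6-311+G(d,p)//B3LYP-D3(BJ)/def2-SVP in the gas phase. We close the column on the board with the shift: going from B3LYP-D3(BJ)/def2-SVP to M06-2X/6-311+G(d,p)//B3LYP-D3(BJ)/def2-SVP, in electronic energy in the gas phase, raises the barrier, counted from the reactant at its lowest located minimum, by 2.1 kcal/mol.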